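`Cl[C:9]#[N+:8][O-:3].C/[N:1]=[CH:7]/CC(F)F`

If the vinyl group on C9 is swapped for a chloro group, what happens to the barrier of the ring closure?

Good question, and we should begin with the drawings. The chloro member is `Cl[C:9]#[N+:8][O-:3].C/[N:1]=[CH:7]/CC(F)F>>C[N:1]1[C:9](Cl)=[N:8][O:3][C@@H:7]1CC(F)F`, and the vinyl member is `C=C[C:9]#[N+:8][O-:3].C/[N:1]=[CH:7]/CC(F)F>>C=C[C:9]1=[N:8][O:3][C@H:7](CC(F)F)[N:1]1C`. The partner in both is `C/[N:1]=[CH:7]/CC(F)F`. Read the labels with care: C9-N1 forms, O3-C7 forms, and a five-membered ring closes that holds C9, N8, O3, C7 and N1. The group that varies sits directly on C9, an atom that gains a bond in this step. Two things are open. What does a change on that atom do to the barrier? And what do the transition states look like at each of the two new bonds?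

Let us fix the terms for the energies: energies are given in electronic energy at ωB97M-V/def2-TZVP//B3LYP-D3(BJ)/def2-SVP in the gas phase, unless something else is named, and a barrier is counted from the separated molecules. Now the barrier itself: from the vinyl member to the chloro member the barrier in electronic energy above the separated molecules at ωB97M-V/def2-TZVP//B3LYP-D3(BJ)/def2-SVP in the gas phase goes down by 1.6 kcal/mol, from 7.8 kcal/mol to 6.2 kcal/mol.

Next come the transition states, taken bond by bond. For these, by bond order is meant the Wiberg bond order in the IAO basis, at B3LYP-D3(BJ)/def2-SVP. Take C9-N1 then, the new bond at the atom that carries the group. In the calculation, C9-N1 stands at 31% of its change in bond order at the transition state of the vinyl member, and C9-N1 stands at 26% of its change in bond order at the transition state of the chloro member.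

What about the other new bond, O3-C7, and the evenness of the two? The two members are about the same in the mean share of their change in bond order that the two forming bonds have made, the share of its change in bond order that O3-C7 has made and the synchronicity, all at the transition state.

And where on the path do these saddle points sit? The transition state is early in both members.

Where does each step end? The ring formed is `CN1C(Cl)=NO[C@@H]1CC(F)F` in the chloro member and `C=CC1=NO[C@H](CC(F)F)N1C` in the vinyl member. Set side by side, the reaction energy in electronic energy between the separate, relaxed molecules of the two sides at ωB97M-V/def2-TZVP//B3LYP-D3(BJ)/def2-SVP in the gas phase for the chloro member, -55.9 kcal/mol, is lower than that for the vinyl member, -44.4 kcal/mol.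

Finally, for a second look at the two barriers, the barrier in electronic energy above the separated molecules at B3LYP-D3(BJ)/def2-SVP in the gas phase for the chloro member, 0.9 kcal/mol, is lower than that for the vinyl member, 2.7 kcal/mol.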